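`CC(=O)N[CH2:9][CH2:2][Se@@:6](C)=[O:4]>>CC(=O)N[CH:9]=[CH2:2].C[Se:6][OH:4]`

`C[Se@@:6](=[O:4])[CH2:2][CH2:9]C(F)(F)C(F)(F)F>>C[Se:6][OH:4].FC(F)(F)C(F)(F)[CH:9]=[CH2:2]`

The two reactions shown share their class: either one, taken from left to right as drawn, is a selenoxide syn elimination.

The single change between the two structures is the group on C9: the acetamido member carries an acetamido group there, joined through its nitrogen atom, and the pentafluoroethyl member carries a pentafluoroethyl group, joined through a carbon atom. On the left-hand side of each reaction stands one molecule, a chain in which C9 bears the changed group and H9 and is bonded to C2, while C2 is bonded to Se6, and Se6 bears a methyl group and O4. On the right-hand side stand two molecules. One is an alkene with C9 and C2 as its doubly bonded carbons; the other is a selenium compound in which a methyl group and O4 sit on Se6 and the former H9 sits on O4. The H9-O4 bond forms. The H9-C9 bond breaks, and the C2-Se6 bond breaks. C9-C2 rises to a double bond. Se6-O4, drawn double on the left-hand side, is drawn single on the right-hand side. C9 is an atom whose bonds change, and the changed group stands directly on it on both sides: on the left on a carbon bearing H9, on the right on an alkene carbon.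

The same structures, those optimised in the gas phase, are used in both media; one definition serves both members: right-hand side less left-hand side, taken between the separate, relaxed molecules of the two sides; lower means more negative or less positive, and a lower member is named only where the two differ by more than 1.0 kcal/mol; the four reaction energies are electronic energies, computed at B3LYP-D3(BJ)/def2-SVP. In the gas phase the reaction energy of the acetamido member is 0.1 kcal/mol and that of the pentafluoroethyl member 5.2 kcal/mol: a difference of 5.1 kcal/mol, and the acetamido member lies lower. In a conductor-like polarizable continuum model of toluene, 0.1 kcal/mol is computed as the reaction energy of the acetamido member, 6.3 kcal/mol as that of the pentafluoroethyl member; the acetamido member's reaction energy is the lower of the two, by 6.2 kcal/mol. The pentafluoroethyl member's reaction energy less the acetamido member's equals the energy of an exchange on paper, in which the pentafluoroethyl member's reaction runs forwards and the acetamido member's backwards. The shifts from the gas phase to the conductor-like model of toluene are 0.0 kcal/mol (the acetamido member) and +1.1 kcal/mol (the pentafluoroethyl member); the difference was +5.1 kcal/mol and becomes +6.2 kcal/mol: a change of 1.1 kcal/mol. In this class, where 56 pairs of 61 reactions are counted, one reaction energy shifts by 0.4 kcal/mol and a pair's difference by 0.5 kcal/mol (median sizes); in eight pairs out of ten the difference changes by 0.9 kcal/mol at most; 41 pairs can be ranked in the gas phase, and in the conductor-like model of toluene the ranking is unchanged in 39, reversed in none and lost, as too close, in 2; this pair is part of that count. For one more pair from the class, carry the difference in the gas phase over unchanged; eight times out of ten the difference in the conductor-like model of toluene lies within 0.9 kcal/mol of that; the lower member stays the lower in 39 of 41 pairs that can be ranked; single reaction energies are shifted no more than differences in this class: 0.4 kcal/mol against 0.5 kcal/mol in the median; agreement between the two settings is counted; the accuracy of the continuum model is a separate matter. For this pair the rule is off by 1.1 kcal/mol, a miss outside the 0.9 kcal/mol that covers eight pairs in ten; the ranking is the same both times: the acetamido member lies lower in the gas phase and in the conductor-like model of toluene.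

How often such an estimate holds was counted on some computed cases of the class; for further cases it may hold less often.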